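`COC(=O)[C:9]#[N+:2][S-:4].C[C:3](C)=[CH:8]OC(F)(F)F`

An ester group sits on C9 of the first reactant, and N2 links C9 to the terminal sulfur S4. The second reactant has a double bond between C8 and C3: C8 carries a hydrogen and a trifluoromethoxy group, and C3 carries two methyl groups. The step as drawn is `COC(=O)[C:9]#[N+:2][S-:4].C[C:3](C)=[CH:8]OC(F)(F)F>>COC(=O)[C:9]1=[N:2][S:4][C:3](C)(C)[C@H:8]1OC(F)(F)F`. The step drawn here, read from left to right, is a 1,3-dipolar cycloaddition of a nitrile sulfide to an alkene. Two bonds form, C9-C8 and S4-C3, while C8-C3 drops to a single bond and C9-N2 drops from a triple to a double bond. The product holds a five-membered ring with one nitrogen and one sulfur.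

How high should the barrier be? The forecaster reasoned that the ester group on C9 would pull density out of the dipole. It thought that the oxygen on C8 would push density into the alkene. An electron-poor dipole and an electron-rich alkene should give a good frontier-orbital match and help the barrier. The trifluoromethyl group on that oxygen should damp this donation slightly. The two methyl groups on C3 should work against the approach of sulfur and add to the barrier.

For the reaction energy, a strong release of energy was expected. The forecaster pictured the nitrile sulfide as a fragile high-energy dipole. Turning two pi bonds into two sigma bonds should release a great deal of energy. The new ring with its carbon-nitrogen double bond conjugated to the ester should add to that release. The carbon-sulfur bond and the two methyl groups should cost a little of it.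

Energies are given in electronic energy at ωB97M-V/def2-TZVP//B3LYP-D3(BJ)/def2-SVP in the gas phase, unless something else is named, and a barrier is counted from the separated molecules. For the saddle point, the calculation finds a barrier in electronic energy above the separated molecules at ωB97M-V/def2-TZVP//B3LYP-D3(BJ)/def2-SVP in the gas phase that comes to 10.0 kcal/mol. The blind forecast of 12.0 kcal/mol for the barrier in electronic energy above the separated molecules at ωB97M-V/def2-TZVP//B3LYP-D3(BJ)/def2-SVP in the gas phase was 2.0 kcal/mol too high, which counts as a hit.

Zero-point energy is the vibrational energy that a molecule keeps even in its lowest vibrational level. With it, the step shows a barrier in electronic energy with zero-point energy above the separated molecules at ωB97M-V/def2-TZVP//B3LYP-D3(BJ)/def2-SVP in the gas phase that comes to 10.5 kcal/mol. Going from electronic energy to electronic energy with zero-point energy at B3LYP-D3(BJ)/def2-SVP in the gas phase moves the barrier, counted from the separated molecules, by 0.5 kcal/mol, which counts as about the same. The next kind of energy brings a barrier in enthalpy above the separated molecules at ωB97M-V/def2-TZVP//B3LYP-D3(BJ)/def2-SVP in the gas phase that comes to 10.2 kcal/mol. The harmonic treatment then gives a barrier in free energy (harmonic, 1 atm) above the separated molecules at ωB97M-V/def2-TZVP//B3LYP-D3(BJ)/def2-SVP in the gas phase that comes to 24.0 kcal/mol. Going from electronic energy to free energy (harmonic, 1 atm) at B3LYP-D3(BJ)/def2-SVP in the gas phase raises the barrier, counted from the separated molecules, by 14.1 kcal/mol. Treating the low modes after Grimme yields a barrier in free energy (low modes after Grimme, 1 atm) above the separated molecules at ωB97M-V/def2-TZVP//B3LYP-D3(BJ)/def2-SVP in the gas phase that comes to 24.8 kcal/mol. The standard state comes next, with a barrier in free energy (harmonic, 1 M) above the separated molecules at ωB97M-V/def2-TZVP//B3LYP-D3(BJ)/def2-SVP in the gas phase that comes to 22.1 kcal/mol. For the low modes after Grimme, the same standard state gives a barrier in free energy (low modes after Grimme, 1 M) above the separated molecules at ωB97M-V/def2-TZVP//B3LYP-D3(BJ)/def2-SVP in the gas phase that comes to 22.9 kcal/mol.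

What remains is where the step leads. The path ends with a reaction energy of -34.6 kcal/mol in electronic energy between the minima at the two ends of the path at B3LYP-D3(BJ)/def2-SVP in the gas phase. The refined energies give a reaction energy of -45.7 kcal/mol in electronic energy between the minima at the two ends of the path at ωB97M-V/def2-TZVP//B3LYP-D3(BJ)/def2-SVP in the gas phase. The two sides show a reaction energy of -54.5 kcal/mol in electronic energy between the separate, relaxed molecules of the two sides at ωB97M-V/def2-TZVP//B3LYP-D3(BJ)/def2-SVP in the gas phase. The blind forecast of -45.0 kcal/mol for the reaction energy in electronic energy between the separate, relaxed molecules of the two sides at ωB97M-V/def2-TZVP//B3LYP-D3(BJ)/def2-SVP in the gas phase was 9.5 kcal/mol too high.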